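Question: in the two reactions drawn next, which bonds form and which break, and how high is each computed barrier in each of the five kinds of energy, from the electronic energy to the free energy?

`C[C:10](=[O:3])[C:7](CO)([OH:4])[CH:14]=O>>C[C:10]([OH:3])([CH:14]=O)[C:7](CO)=[O:4]` is the first reaction. Its reactant is an open chain that bears four oxygen groups: a ketone, an aldehyde and two hydroxyl groups. C10 is the carbonyl carbon of the ketone; it holds a methyl group, and O3 is its carbonyl oxygen. C7 is the neighbouring carbon, joined to C10, with four different substituents and no hydrogen of its own. On C7 stand the acetyl group just described, a hydroxymethyl group, the hydroxyl group made of O4 and H4, and the formyl group whose carbon is C14. The oxygen of the formyl group, the methyl group and the hydroxymethyl group carry no label and come through unchanged.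

`C[C:8](C)=[N:1][C:5](=O)[O:12]N>>C[C:8](C)([N:1]=[C:5]=O)[O:12]N` is the second reaction. Its reactant is an open chain too. C8 is the carbon of a carbon-nitrogen double bond; it holds two methyl groups, and N1 is the nitrogen at the other end of that double bond. N1 is singly bonded to C5, a carbonyl carbon with an unlabelled oxygen of its own. The third substituent on C5 is O12, an oxygen that in turn bears an amino group. The methyl groups, the carbonyl oxygen and the amino group come through unchanged.

Now the changes, starting with the molecule that holds C7 and C10. C7-C14 breaks and C10-C14 forms: the formyl group leaves C7 and ends on the neighbouring carbon C10. O4-H4 breaks and O3-H4 forms: the hydrogen passes from one oxygen to the other. C10-O3 drops to a single bond, and C7-O4 rises to a double bond. Two bonds form and two break. At the end C10 is a carbon with a methyl, a hydroxyl and a formyl group, and C7 is a ketone carbon that stands between C10 and the hydroxymethyl group. The ketone and the tertiary alcohol have changed places. At the transition state the reacting atoms C10, O3, H4, O4, C7 and C14 form a ring of six atoms.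

In the molecule with C8 and C5, C5-O12 breaks and C8-O12 forms: the oxygen with its amino group leaves the carbonyl carbon and ends on the carbon with the two methyl groups. C8-N1 drops to a single bond, and C5-N1 rises to a double bond. One bond forms and one breaks. At the end C5 holds two double bonds, one to N1 and one to its unlabelled oxygen, which makes an isocyanate group. C8 now has four single bonds: to the two methyl groups, to N1 and to O12. At the transition state the reacting atoms C8, N1, C5 and O12 form a ring of four atoms.

Read side by side, the drawings show common features. In each, a group moves from one carbon to another within the molecule, the receiving carbon gives up a double bond to a heteroatom, and the carbon that the group leaves acquires a new double bond. Each product is an isomer of its reactant. The differences are several. The atom that migrates is a carbon in the first reaction and an oxygen in the second reaction. The two carbons concerned are direct neighbours in the first reaction and are separated by a nitrogen in the second reaction. The first reaction's molecule consists of carbon, hydrogen and oxygen; the second reaction's holds two nitrogen atoms besides. On the count of molecules and the part of hydrogen, in the first reaction a hydrogen is among the atoms whose bonds form or break, in the second reaction none is; both start from one molecule and end as one.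

How high are the barriers? Each barrier is counted from the minimum at the reactant end of the path; all stand at ωB97M-V/def2-TZVP on geometries from B3LYP-D3(BJ)/def2-SVP in the gas phase. Temperature 298.15 K; zero-point and thermal terms from the frequencies at B3LYP-D3(BJ)/def2-SVP. The first reaction's barrier in kcal/mol: electronic energy 41.9; with zero-point energy 39.9; enthalpy 39.8; free energy (harmonic, 1 atm) 39.7; free energy (low modes after Grimme, 1 M) 39.8. The barrier of the second reaction, kind by kind, in kcal/mol: 39.8 (electronic energy), 38.6 (with zero-point energy), 38.1 (enthalpy), 41.2 (free energy, harmonic, 1 atm), 39.8 (free energy, low modes after Grimme, 1 M).

What does the zero-point energy do to each barrier? Adding zero-point energy moves the first reaction's barrier by -2.0 kcal/mol and the second reaction's by -1.2 kcal/mol: the first reaction's step is the lower by 0.8 kcal/mol. What happens between enthalpy and the harmonic free energy? In the calculation, going from enthalpy to free energy (harmonic, 1 atm) moves the second reaction's barrier by +3.1 kcal/mol and the first reaction's by -0.1 kcal/mol: the second reaction's step is the higher by 3.2 kcal/mol. How do the two zero-point steps stand among other computed reactions of their kinds? -2.0 kcal/mol is the first reaction's zero-point step; the 2,900 computed reactions from one molecule with a hydrogen among the atoms whose bonds form or break have a median of -3.7 kcal/mol, with the first tenth at -5.5 kcal/mol and the last at -2.6 kcal/mol: it lies above the last. Among the 4,051 computed reactions from one molecule with no hydrogen among the atoms whose bonds form or break the zero-point step has a median of -1.8 kcal/mol and its first and last tenth at -3.3 kcal/mol and -0.8 kcal/mol: the second reaction's, -1.2 kcal/mol, lies between these two tenths. What does the change of standard state do? Moving the standard state from 1 atm to 1 M leaves both free-energy barriers as they are: in each reaction one species goes in and one saddle point comes out. Where do the two barriers stand against each other at the two ends of the series? The computed answer is that the first reaction's barrier is the higher by 2.1 kcal/mol in electronic energy; in free energy (low modes after Grimme, 1 M) nothing is left of the gap: the two are equal. How common is this order of the zero-point steps among such pairs? Here the zero-point step is the lower where a hydrogen is among the atoms whose bonds form or break, as in 81 of 100 pairs of this kind.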